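`C[C:3]#[N+:5][C-:8](c1c(F)c(F)c(F)c(F)c1F)[CH:1]=[C:2](C)[CH3:7]>>C/[CH:3]=[N:5]/[C:8](c1c(F)c(F)c(F)c(F)c1F)=[CH:1]\[C:2](C)=[CH2:7]`

`C[C:3]#[N+:5][C-:8](c1ccc(Br)cc1)[CH:1]=[C:2](C)[CH3:7]>>C/[CH:3]=[N:5]/[C:8](c1ccc(Br)cc1)=[CH:1]\[C:2](C)=[CH2:7]`

As drawn, from left to right, either reaction is a [1,6] shift of hydrogen from a methyl group, cis to the dipole on the far carbon of the vinyl group, to the nitrile carbon of a C-vinyl nitrile ylide, giving a 2-azatriene.

The single change between the two structures is the aryl ring on C8: the pentafluorophenyl member carries a pentafluorophenyl group there, with fluorine on all five remaining ring carbons, and the 4-bromophenyl member carries a 4-bromophenyl group, with bromine para to the ring carbon bonded to C8. Everything else is drawn alike in the two reactants. C3 bears a methyl group and is triply bonded to N5, which carries the formal positive charge; N5 is bonded to C8, which carries the formal negative charge. C8 is also bonded to C1, and C1 is doubly bonded to C2, which bears two methyl groups; C7 is the carbon of one of these, and H7 is one of its hydrogens. In both reactions H7-C7 breaks and H7-C3 forms. In the same step C2-C1 drops to a single bond, while C7-C2 and C1-C8 each rise to a double bond. The varied group is attached to neither C3 nor C7, the two carbons that exchange H7. It stands on C8, an atom of C1-C8, and C8 lies two bonds from C3 and three bonds from C7. Each product is neutral, with C3 now bearing the former H7 and its methyl group and doubly bonded to N5, and with the aryl group still on C8.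

Both media use one set of geometries, optimised in the gas phase; the numbers compared are electronic energies at B3LYP-D3(BJ)/def2-SVP; a gap is called only where it is larger than 1.0 kcal/mol; the two barriers have the same kind of zero: the reactant at its lowest located minimum. For the pentafluorophenyl member the barrier in the gas phase is 12.2 kcal/mol, for the 4-bromophenyl member it is 10.7 kcal/mol; between the two lies a gap of 1.5 kcal/mol, the 4-bromophenyl member being the lower. In a conductor-like polarizable continuum model of toluene, the pentafluorophenyl member has a barrier of 12.3 kcal/mol and the 4-bromophenyl member one of 11.2 kcal/mol; the gap is 1.1 kcal/mol, and the lower barrier is the 4-bromophenyl member's. Between the gas phase and the conductor-like model of toluene the two barriers move by +0.1 kcal/mol (the pentafluorophenyl member) and +0.5 kcal/mol (the 4-bromophenyl member); the 4-bromophenyl member's barrier less the pentafluorophenyl member's makes a gap of -1.5 kcal/mol before the change and of -1.1 kcal/mol after, a move of 0.4 kcal/mol. Among 123 counted pairs that 113 reactions of the class form, by size, the median move is 0.6 kcal/mol for a barrier and 0.1 kcal/mol for a gap, and eight gaps of ten move by 0.3 kcal/mol or less; of the 40 pairs whose gap is called in the gas phase, the order in the conductor-like model of toluene is the same in 35, the reverse in none and too close to call in 5; this pair is one of those counted. For a further pair of this class, take the gap in the gas phase as the estimate of the gap in the conductor-like model of toluene, usually to within 0.3 kcal/mol; against a gap's 0.1 kcal/mol, a barrier's own median move is 0.6 kcal/mol: twice as much or more; how true the continuum model is lies outside these numbers. This pair's gap moves by 0.4 kcal/mol, beyond the allowance of 0.3 kcal/mol; the 4-bromophenyl member has the lower barrier in the gas phase and in the conductor-like model of toluene alike: the order holds.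

How often such an estimate holds was counted on some computed cases of the class; for further cases it may hold less often.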